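The forecaster had the drawn structures in hand, the list of bonds that change, the level of theory and the medium, and nothing else. It had no energy, no length and no charge from the calculation. As drawn, from left to right, this step is an addition of a singlet carbene to an alkyne (a cyclopropene forms). Partner A is `[Cl:7][C:8][Cl:6]`, which bears Cl6, Cl7 and C8, and partner B is `[CH:1]#[C:2]CF`, which bears C1 and C2.

Reading the drawings the way one reads any scheme, C8 is the carbene carbon and carries the two chlorines, Cl6 and Cl7. C1 is the terminal carbon of the triple bond and carries one hydrogen. C2 is the inner carbon and carries the fluoromethyl group, with the fluorine one carbon away from the triple bond. The bonds C8-C1 and C8-C2 form, and the link between C1 and C2 is drawn triple on the left and double on the right. The drawn product is a three-membered ring with two chlorines on one corner and the fluoromethyl group on another.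

From these drawings the forecaster pictured the empty orbital of partner A reaching for the electrons of the triple bond in partner B. It reasoned that the fluoromethyl group on C2 should pull some of those electrons away and raise the barrier a little. The forecaster judged that this effect should stay small, with the fluorine one carbon removed. It reasoned as well that the orbitals of the triple bond should lie low in energy. The forecaster guessed a figure for the barrier from these points. The forecaster expected the carbene carbon to lean toward the end of the triple bond with only a hydrogen on it, so that C8-C1 would be the shorter forming bond at the transition state and C8-C2 the longer one. It guessed a distance for each of the two. The forecaster assumed that the step would give off energy, so the transition state should come early.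

Now to the calculation. What follows is electronic energy at ωB97M-V/def2-TZVP on geometries from B3LYP-D3(BJ)/def2-SVP in the gas phase wherever nothing else is named, with each barrier counted from the separated molecules. Along the path the bonds change in one stage, and the saddle point has a single imaginary frequency of 250i cm-1. The climb to that saddle point comes out as a barrier of 3.6 kcal/mol in electronic energy above the separated molecules at ωB97M-V/def2-TZVP//B3LYP-D3(BJ)/def2-SVP in the gas phase. The blind forecast of 11.0 kcal/mol for the barrier in electronic energy above the separated molecules at ωB97M-V/def2-TZVP//B3LYP-D3(BJ)/def2-SVP in the gas phase came out 7.4 kcal/mol too high. Past the saddle point the step runs on to its product, with a reaction energy in electronic energy between the separate, relaxed molecules of the two sides at ωB97M-V/def2-TZVP//B3LYP-D3(BJ)/def2-SVP in the gas phase that comes to -67.2 kcal/mol.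

A synthetic chemist looks next at which molecule has to change shape to reach the top. Here the electronic distortion energy of partner A at B3LYP-D3(BJ)/def2-SVP in the gas phase, 0.2 kcal/mol, is smaller than that of partner B, 2.8 kcal/mol. Set against that distortion is an electronic interaction energy of -5.0 kcal/mol between the two distorted partners at the transition state at B3LYP-D3(BJ)/def2-SVP in the gas phase. The orbitals are the next thing to look at. Of the two possible pairings, the gap from the HOMO of partner B to the LUMO of partner A at B3LYP-D3(BJ)/def2-SVP, 4.4 eV, is smaller than the gap from the HOMO of partner A to the LUMO of partner B at B3LYP-D3(BJ)/def2-SVP, 7.2 eV.

Then the geometry, the part one can draw. The optimised structure has C8-C1 at 2.66 Å at the transition state. The forecast of 2.20 Å for C8-C1 came out 0.46 Å too short. The second new bond stands at C8-C2 at 2.12 Å. The forecast of 2.60 Å for C8-C2 came out 0.48 Å too long. The finished ring has C8-C1 at 1.46 Å at the product end of the path and C8-C2 at 1.46 Å. Over the saddle point, C8-C2 makes up 73% of the stretching of the two forming bonds in the imaginary mode, and C8-C1 makes up 27% of the stretching of the two forming bonds in the imaginary mode.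

Lengths are one way to follow a new bond, and bond orders are another. The bond orders are of Wiberg's kind, in the IAO basis and the charges are IAO charges, at B3LYP-D3(BJ)/def2-SVP. The transition state carries a bond order of 0.26 for C8-C1 at the transition state and a bond order of 0.30 for C8-C2. The old triple bond between the two alkyne carbons stands at a bond order of 2.57 for C1-C2. The two bonds from the carbene carbon to chlorine stand at a bond order of 1.21 for Cl7-C8 and a bond order of 1.21 for C8-Cl6. Between the two molecules, partner A has taken up 0.12 e of charge at the transition state, and partner B has given up 0.12 e of charge at the transition state.

How far have the new bonds come at this point? C8-C1 has made 24% of its change in bond order at the transition state, and C8-C2 has made 28% of its change in bond order. The two forming bonds have made 26% of their change in bond order on average. That leaves the position of the saddle point along the path: the blind forecast that the transition state would be early holds: the saddle point is early.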